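Bonds to make and break in `C[C:2](=[O:7])[C:3](C(F)F)=[C:8]=[O:10].CO[C:9]#[CH:4]>>CO[c:9]1[o:7][c:2](C)[c:3](C(F)F)[c:8](=[O:10])[cH:4]1`: O7-C9 and C8-C4 are the new ones, and no link between two atoms is lost outright.

The step drawn here, read from left to right, is a [4+2] cycloaddition of an alpha-oxoketene with an alkyne to a 4H-pyran-4-one.

Left side, two molecules. In `C[C:2](=[O:7])[C:3](=[C:8]=[O:10])C(F)F`, the alpha-oxoketene, C2 is a ketone carbon with a methyl group on it and O7 as its carbonyl oxygen. C3 bears the difluoromethyl group, and C8 is the ketene carbon, with O10 on it. In `[CH:4]#[C:9]OC`, the alkyne, C9 carries the methoxy group and C4 is the terminal carbon with its hydrogen.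

Right side, one molecule: `CO[c:9]1[cH:4][c:8](=[O:10])[c:3](C(F)F)[c:2](C)[o:7]1`. Its ring is six-membered and holds one oxygen. The stretch O7, C2, C3, C8 from the alpha-oxoketene supplies four of the ring atoms, and the alkyne carbons C9 and C4 supply the other two. O7 is the ring oxygen, bonded to C9, and C8 is the ring's carbonyl carbon, bonded to C4.

Inside the stretch the drawn bonds swap places. O7-C2 drops to a single bond. C2-C3 rises to a double bond. C3-C8 drops to a single bond. The triple bond C9-C4 of the alkyne is drawn as a double bond in the ring.

Energies, geometries and harmonic frequencies alike come from B3LYP-D3(BJ)/def2-SVP, gas phase; in this class two molecules become one; each reaction energy is the difference between the separate, relaxed molecules of the two sides: what the product side has, less what the reactant side has. A correction of +5.7 kcal/mol leads from this step's reaction energy of -78.8 kcal/mol in electronic energy to -73.1 kcal/mol with zero-point energy. The correction is a change in zero-point energy, the energy that every vibration keeps even at absolute zero: two molecules end as one, so free motion has turned into further vibrations, and the product side holds more zero-point energy. For the 22,029 computed steps of whatever class in which two molecules become one, the largest with 28 non-hydrogen atoms, the corrections centre on a median of +4.5 kcal/mol, with four in five between +3.4 kcal/mol and +5.6 kcal/mol; so a step of no known class is estimated by its electronic reaction energy plus 4.5 kcal/mol, with 1.1 kcal/mol as the margin. That margin comes from the classes counted, most of them cycloadditions, and holds less often outside them. In this class by itself 277 steps are counted: a median correction of +5.6 kcal/mol, with four in five from +5.1 kcal/mol to +6.2 kcal/mol; this step lies inside that range. The reaction energy with zero-point energy of a further step of this class is estimated by its electronic reaction energy plus 5.6 kcal/mol, the margin being 0.6 kcal/mol (how far that range reaches from its median); a margin here is on the correction alone, not on the reaction energy's own accuracy. This step by the coarser rule: -74.3 kcal/mol, against -73.1 kcal/mol from the calculation, a gap of 1.2 kcal/mol, outside that rule's margin of 1.1 kcal/mol. The class's rule, worked likewise: -78.8 kcal/mol plus 5.6 kcal/mol gives -73.2 kcal/mol, 0.1 kcal/mol from the computed -73.1 kcal/mol, inside the class's margin of 0.6 kcal/mol; here the class's rule comes nearer.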